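A forecaster working blind was shown the structures and the bonds that change. It saw no number of the calculation. The reaction as drawn is `N(C(=O)[C@H](N1CCCC1)C[N:2]1CCCC1)c1c(C)cccc1C.[CH3:4][Cl:6]>>c1cc(c(c(C)c1)NC([C@@H](C[N+:2]1([CH3:4])CCCC1)N1CCCC1)=O)C.[Cl-:6]`. The change drawn is a halide displacement at carbon by a tertiary amine. In the substrate, N2 is the ring nitrogen of a pyrrolidine, attached through a methylene group to a stereocentre that also bears a second pyrrolidine nitrogen and the amide carbonyl carbon. The amide nitrogen carries a dimethylphenyl ring. N2-C4 forms and C4-Cl6 breaks, so the products are a cation with its positive charge on N2 and a chloride ion.

The forecaster reasoned that N2 would attack C4 from the back; it expected chloride to leave from the opposite side. N2 was thought to be a fairly good nucleophile, and the forecaster expected the methyl carbon to be open to attack. The forecaster reasoned that turning a neutral pair into an ion pair should make for a late transition state and should push the barrier up. It expected the amide nitrogen-hydrogen group to reach toward the departing chloride, and that contact should ease the electronic barrier. The forecaster judged that bringing two molecules together and ordering the flexible chain would add a free-energy penalty on top. The forecaster expected C4-Cl6 to be stretched greatly from its normal length at the saddle point. It expected N2-C4 to be fairly short there, only moderately longer than in the product.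

A neural network potential named OrbMol v2 supplied both geometries and energies. As to energies, the measure is gas-phase free energy (low modes after Grimme, 1 atm and 298 K), from the isolated molecules, unless noted. For this step the computation gives a 36.4 kcal/mol barrier. The blind guess of 29.0 kcal/mol for the barrier turned out 7.4 kcal/mol too low. One initial conformer stands behind the barrier.

The structure of the saddle point comes next. GFN2-xTB supplied the Wiberg bond orders and the charges. Between the two partners, the substrate has given up charge at the saddle point, and the chloromethane has taken up charge at the transition state. The breaking bond can be read from both sides of the barrier. The chloromethane has C4-Cl6 measuring 1.79 Å in the path's first minimum. The saddle point has C4-Cl6 at 2.30 Å in the transition structure. The forecast of 2.38 Å for C4-Cl6 lay 0.08 Å too long. The bonding there comes out as C4-Cl6 with a bond order of 0.51, beside N2-C4 with a bond order of 0.40. On the nitrogen side, the product has N2-C4 measuring 1.50 Å at the path's end. The optimised transition state shows N2-C4 of length 1.98 Å in the transition structure. The forecast of 2.00 Å for N2-C4 came out 0.02 Å too long. The potential mimics ωB97M-V in def2-TZVPD.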